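`C[N+:5](C)([O-:8])[CH2:3]/[CH:2]=[CH:9]/C1CCC1`

The bonds to make and break, C9-O8 and C3-N5, stand in this drawing: `C[N+:5](C)([O-:8])[CH2:3]/[CH:2]=[CH:9]/C1CCC1>>C[N:5](C)[O:8][C@@H:9](C1CCC1)[CH:2]=[CH2:3]`. The step drawn here, read from left to right, is a [2,3]-Meisenheimer rearrangement of an allylic amine oxide. What are you looking at on the left? N5 carries two methyl groups and a formal positive charge, and O8, bonded to it, carries a formal negative charge. The third carbon on N5 is C3, the methylene end of an allyl chain. From C3 you go to C2, and C2 is joined to C9 by a trans double bond. What sits at C9? One hydrogen and a cyclobutyl group, a four-membered carbon ring. Where does the oxygen go? C9-O8 forms at the cyclobutyl end of the chain, and C3-N5 breaks at the methylene end. C9-C2 drops to a single bond, and C2-C3 rises to a double bond. What is new in the product? The formal charges are gone, O8 links N5 to C9, and C9 is a stereocentre bearing O8, C2, the cyclobutyl group and one hydrogen. Geometries from B3LYP-D3(BJ)/def2-SVP; on them electronic energies in the gas phase, barriers from the reactant at its lowest located minimum. +11.3 kcal/mol: by so much this step's barrier moves from B3LYP-D3(BJ)/def2-SVP, 9.7 kcal/mol, to ωB97M-V/def2-TZVP, 21.0 kcal/mol. Over 91 steps of the class, computed alike, that change has a median of +10.7 kcal/mol; its middle eight tenths run from +8.9 kcal/mol to +11.9 kcal/mol: this step lies inside that span. What carries over to a next step computed alike is the barrier at B3LYP-D3(BJ)/def2-SVP plus the class's median, with an allowance of 1.8 kcal/mol, as an estimate of the barrier at ωB97M-V/def2-TZVP: for eight of ten or more of the counted steps the allowance was enough. The bare distance between this step's two barriers is 11.3 kcal/mol; the sum comes to 20.4 kcal/mol with the median, 0.6 kcal/mol away: within the allowance. The 91 steps counted include this step.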